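What the forecaster had in hand: the structures, the bonds that change, the level, the medium and the question being asked. It had no number from the calculation, so everything in its forecast had to come from the drawing. Writing this down in that same order, structures first, numbers afterwards.

The step as drawn: `CN(C)C(=O)[CH:2]=[N+:6]=[N-:4].CO[C:8]#[CH:1]>>CO[C:8]1=[CH:1][N:4]=[N:6][C@@H:2]1C(=O)N(C)C`. 

As drawn, from left to right, this step is a 1,3-dipolar cycloaddition of a diazo compound to an alkyne.

Partner A is `CN(C)C(=O)[CH:2]=[N+:6]=[N-:4]`, which bears C2, N4 and N6, and partner B is `[CH:1]#[C:8]OC`, which bears C1 and C8.

Reading the drawing: C2 carries the dimethylamide group and one hydrogen and is bonded to N6, and N6 is bonded to the terminal N4. On partner B, C8 carries the methoxy group and C1 carries the hydrogen at the end of the triple bond. Two bonds form, C2-C8 and N4-C1, and these close a five-membered ring of C2, N6, N4, C1 and C8. C2-N6 drops to a single bond. In the drawn product C8 and C1 share a double bond, and so do N4 and N6.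

Now the reasoning from these structures. The forecaster reasoned that the amide group on C2 would withdraw density from partner A and lower its empty orbital. It expected the methoxy group to push density into partner B and raise its filled orbital, with that orbital concentrated on C1. The forecaster concluded that the main interaction would run between a nucleophilic C1 and an electrophilic N4. N4-C1 should therefore be clearly the more advanced forming bond at the transition state. C2-C8 should stay behind and remain long, since the forecaster thought C8 partly shielded by its methoxy group. The forecaster argued that the two substituents would reinforce each other, so the barrier should sit below that of an unactivated cycloaddition. It reasoned that the step would be strongly exothermic, since two pi bonds would give way to two new bonds. The transition state should therefore lie on the reactant side of the path, with both forming bonds still long and the alkyne barely bent. That would make it an early transition state.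

Now the calculation. Its saddle point has a single imaginary frequency of 480i cm-1, and along the path the bonds change in one stage.

Start with the carbon-carbon contact. The optimised structure has C2-C8 at 2.19 Å at the transition state. The forecast of 2.55 Å for C2-C8 turned out 0.36 Å too long.

Then the carbon-nitrogen contact, where the same structure has N4-C1 at 2.33 Å. The forecast of 2.15 Å for N4-C1 turned out 0.18 Å too short.

For scale, the path finishes with C2-C8 at 1.50 Å at the product end of the path and N4-C1 at 1.42 Å. C2-C8 makes up 62% of the stretching of the two forming bonds in the imaginary mode, and N4-C1 makes up 38% of the stretching of the two forming bonds in the imaginary mode.

Bond orders next, with a note on what they mean here: the charges are IAO charges and the bond orders are of Wiberg's kind, in the IAO basis, at B3LYP-D3(BJ)/def2-SVP. The saddle point carries a C2-C8 bond order of 0.31 at the transition state and an N4-C1 bond order of 0.26. The bonds already present in the partners show a C2-N6 bond order of 1.25, a C8-C1 bond order of 2.46 and an N6-N4 bond order of 2.35. Put as progress, C2-C8 stands at 31% of its change in bond order, and N4-C1 stands at 23% of its change in bond order. The forecast that N4-C1 would be clearly the more advanced forming bond does not hold: these numbers put C2-C8 ahead. On average the two forming bonds stand at 27% of their change in bond order, with a synchronicity of 0.84 at the transition state. The blind forecast that the transition state would be early holds: this is an early transition state.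

On charge, partner A has given up 0.11 e of charge at the transition state, and partner B has taken up 0.11 e of charge at the transition state. This net flow runs against the forecast, which had partner B as the nucleophile and partner A as the electrophile.

Energies now. Unless something else is named, barriers are counted from the separated molecules and given in electronic energy, in the gas phase, at ωB97M-V/def2-TZVP//B3LYP-D3(BJ)/def2-SVP.

Over the full step the calculation arrives at a -59.6 kcal/mol reaction energy between the separate, relaxed molecules of the two sides, in electronic energy at ωB97M-V/def2-TZVP//B3LYP-D3(BJ)/def2-SVP in the gas phase.

Next, the cost of reshaping each partner. The electronic distortion energy of partner A at B3LYP-D3(BJ)/def2-SVP in the gas phase, 18.2 kcal/mol, is larger than that of partner B, 11.7 kcal/mol. The 18.2 kcal/mol of electronic energy to distort partner A, the 11.7 kcal/mol of electronic energy to distort partner B and the electronic interaction energy of -16.7 kcal/mol between them add up to the barrier of 13.2 kcal/mol in electronic energy above the separated molecules at B3LYP-D3(BJ)/def2-SVP in the gas phase.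

Then the continuum media. The barrier, counted from the separated molecules, rises by 1.3 kcal/mol on the way from the gas phase into the SMD (solvation model based on density) continuum model of acetonitrile, at B3LYP-D3(BJ)/def2-SVP, in electronic energy. The barrier, counted from the separated molecules, moves by 0.7 kcal/mol on the way from the gas phase into the SMD (solvation model based on density) continuum model of toluene, at B3LYP-D3(BJ)/def2-SVP, in electronic energy: the two values count as about the same.

Now the height of the barrier across the methods. On the geometries optimised at B3LYP-D3(BJ)/def2-SVP, the saddle point's and those of the minima on both sides, the barrier in electronic energy above the separated molecules in the gas phase comes to 13.2 kcal/mol at B3LYP-D3(BJ)/def2-SVP, 12.7 kcal/mol at PBE0-D3(BJ)/def2-SVP, 16.5 kcal/mol at ωB97X-D/def2-SVP, 20.2 kcal/mol at ωB97X-D/def2-TZVP and 17.4 kcal/mol at ωB97M-V/def2-TZVP. The blind forecast of 15.0 kcal/mol for the barrier in electronic energy above the separated molecules at ωB97M-V/def2-TZVP//B3LYP-D3(BJ)/def2-SVP in the gas phase turned out 2.4 kcal/mol too low.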